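On seeing `C[C:1](=[C:5]=O)/[C:7](C)=[CH:2]/N` beside `C[C:1]1=[C:7](C)[C@H:2](N)[C:5]1=O`, the forecaster thought of a ring closure in which the chain bends until its two ends meet. What do the drawn structures themselves say? C2 carries the amino group and one hydrogen. C5 carries the oxygen and is joined to C1. C1 and C7 each bear a methyl group and are joined to each other, and C7 is joined to C2. The bond C2-C5 forms, so the four atoms C1, C7, C2 and C5 become a ring of four. In the drawing, C1-C5 drops to a single bond, C1-C7 rises to a double bond, and C7-C2 drops to a single bond. The carbon-oxygen double bond stays where it is.

What has to be known before one can guess a barrier? The forecaster reasoned that the amino group on C2 feeds electron density through the chain toward the carbonyl end. It reasoned that the open form would give up this stabilization once C2 becomes tetrahedral. Bending the chain should therefore cost extra energy, in the forecaster's view. The forecaster thought that the reactive central carbon C5 would keep the barrier from becoming extreme.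

And where on the path would the saddle point sit? The forecaster assumed that closing a small ring at the cost of the donor conjugation would be an uphill process. It reasoned that an uphill step should have a product-like transition state, and it expected C2-C5 to be fairly short there already.

Now to the calculation. How is the path built? According to the calculation, the path has a single stage. How close have the two ends come at the top? The calculation gives a C2-C5 distance of 2.08 Å at the transition state, against a C2-C5 distance of 1.57 Å at the product end of the path. A distance alone leaves open how much bonding there is, and for that a convention is needed: the charges are IAO charges and the bond orders are of Wiberg's kind, in the IAO basis, at B3LYP-D3(BJ)/def2-SVP. On that footing the calculation finds a bond order of 0.42 for C2-C5 at the transition state, and C2-C5 has made 44% of its change in bond order. What of the three bonds of the chain? They come out with a bond order of 1.32 for C1-C5, a bond order of 1.37 for C1-C7 and a bond order of 1.25 for C7-C2. Does charge move between the two ends as they approach? The calculation puts 0.40 e on C5 at the reactant end of the path and 0.33 e on C5 at the transition state. For the amino-bearing carbon it puts -0.04 e on C2 at the reactant end of the path and -0.09 e on C2 at the transition state.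

How high is the climb? First the convention for the energies: what follows is electronic energy at M06-2X/def2-TZVP on geometries from B3LYP-D3(BJ)/def2-SVP in the gas phase wherever nothing else is named, with each barrier counted from the minimum at the reactant end of the path. The calculation then gives a 25.4 kcal/mol barrier in electronic energy above the minimum at the reactant end of the path at M06-2X/def2-TZVP//B3LYP-D3(BJ)/def2-SVP in the gas phase. How much hangs on the choice of functional? The calculation answers that on this one geometry the barrier in electronic energy above the minimum at the reactant end of the path in the gas phase comes to 22.6 kcal/mol at B3LYP-D3(BJ)/def2-SVP, 23.9 kcal/mol at ωB97M-V/def2-TZVP and 25.4 kcal/mol at M06-2X/def2-TZVP. Was the assumed balance between open and closed form the computed one? The calculation gives a reaction energy of -0.2 kcal/mol in electronic energy between the minima at the two ends of the path at M06-2X/def2-TZVP//B3LYP-D3(BJ)/def2-SVP in the gas phase.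

That leaves the three guesses, one at a time. On the height: the blind forecast of 29.0 kcal/mol for the barrier in electronic energy above the minimum at the reactant end of the path at M06-2X/def2-TZVP//B3LYP-D3(BJ)/def2-SVP in the gas phase came out 3.6 kcal/mol too high. On the new bond: the blind forecast of 2.12 Å for C2-C5 at the transition state came out 0.04 Å too long, which counts as a hit. On where the saddle point sits: the blind forecast that the transition state would be late does not hold: the transition state is central.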